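`C=N[C:7](=[CH2:3])[CH:1](N)[NH:9]C`

Question: what does moving the nitrogen atom of the imine group on C7 do to the barrier of this ring closure and to its transition state?

Both reactions change the same four atoms. In the reactant C7 carries a double bond to the methylene carbon C3 and a single bond to C1, and C1 bears an amino group and the methylamino nitrogen N9. In the product C1-C3 forms, N9-C7 forms and C1-N9 breaks, so a three-membered carbon ring stands with N9 on C7, and C7-C3 drops to a single bond. The reacting atoms make a ring of four atoms at the saddle point. The first member reads `C=N[C:7](=[CH2:3])[CH:1](N)[NH:9]C>>C=N[C:7]1([NH:9]C)[CH2:3][CH:1]1N`.

What varies is the group on C7, an atom that receives a new bond. In the methylideneamino member, `C=NC(=C)C(N)NC`, this group is attached through its nitrogen. In the iminomethyl (cis) member, `[H]/N=C\C(=C)C(N)NC`, it is attached through its carbon. How high is each barrier? Which bonds have come how far at each saddle point, and where does the charge sit?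

On the energies, what follows is electronic energy at B3LYP-D3/TZVP in the gas phase wherever nothing else is named, with each barrier counted from the reactant as the data set optimised it on its own. The energies are the RGD1 data set's own, at B3LYP-D3/TZVP; the set assigned each saddle point to its reaction with a trained classifier and reports no path followed from any of them at a DFT level; bond orders and charges are ours, at B3LYP-D3(BJ)/def2-SVP on the data set's geometries. The calculation gives the answer to the barrier question directly: going from the methylideneamino member to the iminomethyl (cis) member raises the barrier in electronic energy at B3LYP-D3/TZVP in the gas phase (above the reactant as the data set optimised it on its own) by 7.2 kcal/mol, from 66.7 kcal/mol to 73.9 kcal/mol.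

Now the transition states; the charges are IAO charges and the bond orders are of Wiberg's kind, in the IAO basis, at B3LYP-D3(BJ)/def2-SVP on the data set's geometries. The changed group stands on C7. The bond to ask about next is N9-C7, set against the bond that N9 gives up. The calculation finds that C1-N9 is further along than N9-C7 at the transition state of the methylideneamino member, and at the transition state of the iminomethyl (cis) member, N9-C7 is less advanced than C1-N9. Then the carbon-carbon closure: at the transition state of the methylideneamino member, C1-C3 is less advanced than N9-C7, and at the transition state of the iminomethyl (cis) member, C1-C3 is less advanced than N9-C7. On position, the calculation finds that the transition state is central in both members. Beyond that, the two members are about the same in the mean share of their change in bond order that the three forming and breaking bonds have made, the charge on C1, the charge on N9 and the synchronicity, all at the transition state.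

The differences lie on the two carbons of the former double bond and in the energy of the step. On the substituted carbon the calculation gives this: the charge on C7 at the transition state of the methylideneamino member, 0.19 e, is more positive than that at the transition state of the iminomethyl (cis) member, 0.06 e. For the products, the reaction energy in electronic energy at B3LYP-D3/TZVP in the gas phase (between the molecules of the two sides, each as the data set optimised it on its own) for the iminomethyl (cis) member, 14.2 kcal/mol, is higher than that for the methylideneamino member, 10.0 kcal/mol. On the methylene carbon, the charge on C3 at the transition state of the methylideneamino member, -0.56 e, is more negative than that at the transition state of the iminomethyl (cis) member, -0.52 e. Which charge on C3 goes with which barrier? In this pair the lower barrier in electronic energy at B3LYP-D3/TZVP in the gas phase goes with the more negative charge on C3 at the transition state.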